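Let us begin with what the forecaster could see: the structures, the bonds that change, the level, the medium and the question put to it. It could see no number of the calculation.

We put the step on the board: `Fc1cc(F)cc([C:6]2=[CH:7][C@@H:2]3[CH:11]=[CH:9][C@H:10]2[CH2:3][CH2:4]3)c1>>Fc1cc(F)cc(-[c:6]2[cH:7][cH:2][cH:11][cH:9][cH:10]2)c1.[CH2:3]=[CH2:4]`. The step drawn here, read from left to right, is a retro-Diels-Alder loss of an alkene from a bicyclooctadiene to an arene.

Let us read the drawing slowly. C6 carries the difluorophenyl group and is double-bonded to C7. C9 and C11 share the other ring double bond. C2 and C10 are the bridgeheads, and the two-carbon bridge spans them, with C3 bonded to C10 and C4 bonded to C2. The two bonds that break are C2-C4 and C10-C3. Removing the bridge leaves C6, C7, C2, C11, C9 and C10 as the new ring, with the aryl group still on C6. On the right stand the arene `Fc1cc(F)cc(-c2ccccc2)c1` and the alkene `C=C`.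

The forecaster reasoned that C2-C4 and C10-C3 would break together in one pericyclic event. The forecaster assumed that both bonds had the same environment apart from the aryl group. The forecaster reasoned that the aryl group on C6 would conjugate with C10, so C10-C3 should stretch slightly beyond C2-C4, but that premise is mistaken: the aryl group conjugates instead with the centre developing at C2, through the C6-C7 double bond. The forecaster expected both bonds to be stretched well past a single bond and short of complete separation. The forecaster reasoned that the gain of the new arene would pull the transition state toward the reactant, but the forecaster argued that two strong bonds would have to break before that gain arrived. The forecaster concluded that the transition state would stay central. The forecaster thought that the difluorophenyl group would lower the barrier a little relative to the unsubstituted diene.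

Now to the calculation, and to the two breaking bonds. We start with a C2-C4 distance of 1.57 Å at the reactant end of the path and a C10-C3 distance of 1.57 Å. Then the optimised structure has a C2-C4 distance of 2.12 Å at the transition state. Concerning this distance, the forecast of 2.21 Å for C2-C4 came out 0.09 Å too long, which counts as a hit. At the other bridgehead, C10, the structure has a C10-C3 distance of 2.08 Å. The forecast of 2.25 Å for C10-C3 came out 0.17 Å too long. C10-C3 at the transition state, 2.08 Å, is shorter than C2-C4, 2.12 Å.

What do the bonds themselves look like at this point? For this part, bond orders are Wiberg bond orders in the IAO basis and charges are IAO charges, at B3LYP-D3(BJ)/def2-SVP. The two breaking bonds show a bond order of 0.46 for C2-C4 at the transition state and a bond order of 0.49 for C10-C3. The two ring bonds at C2 show a bond order of 1.22 for C2-C7 and a bond order of 1.21 for C2-C11. The two ring bonds at C10 show a bond order of 1.17 for C6-C10 and a bond order of 1.21 for C10-C9. The ring bonds drawn double show a bond order of 1.59 for C7-C6 and a bond order of 1.67 for C9-C11, and the bridge shows a bond order of 1.43 for C3-C4.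

Next we look at the charges. For the bridge carbon C3 we read a charge of -0.23 e on C3 at the reactant end of the path and a charge of -0.27 e on C3 at the transition state. For the bridgehead C2 we read a charge of -0.11 e on C2 at the reactant end of the path and a charge of -0.10 e on C2 at the transition state.

How far have the two breaking bonds gone? C2-C4 has covered 52% of the way to its product bond order, and C10-C3 has covered 49% of the way to its product bond order. The two breaking bonds have made 50% of their change in bond order on average. On the position of the transition state, the blind forecast that the transition state would be central holds: the transition state is central. Along the path C2-C4 and C10-C3 change together. The path has a single stage, with a synchronicity of 0.98 at the transition state.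

We turn to the energies. What follows is free energy (low modes after Grimme, 1 M) at ωB97M-V/def2-TZVP on geometries from B3LYP-D3(BJ)/def2-SVP in the gas phase wherever nothing else is named, with each barrier counted from the reactant at its lowest located minimum. Across the drawn equation the calculation has a reaction energy in free energy (low modes after Grimme, 1 M) between the separate, relaxed molecules of the two sides at ωB97M-V/def2-TZVP//B3LYP-D3(BJ)/def2-SVP in the gas phase that comes to -12.6 kcal/mol. The climb comes out as a barrier in free energy (low modes after Grimme, 1 M) above the reactant at its lowest located minimum at ωB97M-V/def2-TZVP//B3LYP-D3(BJ)/def2-SVP in the gas phase that comes to 32.5 kcal/mol. The blind forecast of 35.0 kcal/mol for the barrier in free energy (low modes after Grimme, 1 M) above the reactant at its lowest located minimum at ωB97M-V/def2-TZVP//B3LYP-D3(BJ)/def2-SVP in the gas phase came out 2.5 kcal/mol too high.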